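The groups at the reacting atoms can be read straight off the drawing: `C[C:8]1=[CH:6][C:7](=O)[C@@:4]1(C)c1ccco1>>C/[C:8]([CH:6]=[C:7]=O)=[C:4](/C)c1ccco1`. The step drawn here, read from left to right, is an electrocyclic ring opening of a cyclobutenone to a vinylketene. The reactant has a four-membered ring, and C4 is its quaternary stereocentre: it bears a methyl group and a furan ring, attached through the furan carbon next to the ring oxygen, and it is bonded to the carbonyl carbon C7 and to the alkene carbon C8. C8 bears a methyl group of its own and is joined by the ring double bond to C6, which bears one hydrogen. C6 is bonded to C7, which bears the ketone oxygen. In the step, the C7-C4 bond breaks and the four-membered ring opens. C7-C6 rises to a double bond, C8-C4 rises to a double bond, and C6-C8 drops to a single bond. In the product, C7 bears a double bond to C6 and another to oxygen, the ketene unit. The new C8-C4 double bond is drawn with its two methyl groups trans. Both barriers are electronic energies in the gas phase, counted from the minimum at the reactant end of the path, on geometries from B3LYP-D3(BJ)/def2-SVP. This step's barrier reads 26.4 kcal/mol at M06-2X/def2-TZVP and 28.1 kcal/mol at ωB97M-V/def2-TZVP, a move by +1.7 kcal/mol. The median move among 127 steps of its class computed alike is +1.0 kcal/mol; between +0.6 kcal/mol and +1.5 kcal/mol fall eight of ten moves: this step lies over the upper end of that span. For a next step computed alike, put the ωB97M-V/def2-TZVP barrier at the M06-2X/def2-TZVP barrier plus the class's median, allowance 0.5 kcal/mol: in eight of ten cases or more a counted step stayed within the allowance. By themselves this step's two barriers differ by 1.7 kcal/mol; counting the median in, the sum is 27.4 kcal/mol, the distance 0.7 kcal/mol: outside the allowance. This step is one of the 127 steps counted.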